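Before any figure is quoted, look at what is drawn. The diene `C=CC=C` carries only hydrogens on its four carbons, written with labels as `[CH2:3]=[CH:4][CH:1]=[CH2:2]`. Its partner `CO/[CH:5]=[CH:7]/C=O` has a methoxy group on C5 and a formyl group on C7, the two ends of its reacting double bond. In the product `CO[C@@H]1CC=CC[C@H]1C=O` these two groups sit on neighbouring carbons of a six-membered ring.

Which bonds have to change? C3-C5 forms and C2-C7 forms. C3-C4 drops to a single bond, C1-C2 drops to a single bond, C5-C7 drops to a single bond, and C4-C1 rises to a double bond. At the saddle point the reacting atoms form a ring of six, the diene is s-cis, and the approach is exo.

How high is the barrier? A sceptic asks back: in which kind of energy, at which level, counted from where? The convention has to be fixed, and it is this: what follows is electronic energy at ωB97M-V/def2-TZVP on geometries from B3LYP-D3(BJ)/def2-SVP in the gas phase wherever nothing else is named, with each barrier counted from the separated molecules. With that settled, the saddle point stands as a 25.1 kcal/mol barrier in electronic energy above the separated molecules at ωB97M-V/def2-TZVP//B3LYP-D3(BJ)/def2-SVP in the gas phase.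

From where else can one count? The two partners form a complex on their way to the saddle point, and that complex is a starting point of its own. Counting from it, the calculation has a 25.0 kcal/mol barrier in electronic energy above the complex of the two partners at ωB97M-V/def2-TZVP//B3LYP-D3(BJ)/def2-SVP in the gas phase. How far apart do the two zeros lie at the level of the geometries themselves? There, counted from the complex of the two partners the barrier in electronic energy at B3LYP-D3(BJ)/def2-SVP in the gas phase is 2.0 kcal/mol higher than counted from the separated molecules. One caution: in a basis of this size each partner borrows the other's basis functions once the two are close, which lowers the complex and the transition state by a few kcal/mol against the separated molecules (basis-set superposition).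

What happens to the figure when the geometries are kept and only the level is exchanged? Side by side, the barrier in electronic energy above the separated molecules in the gas phase, always with the saddle point and the minima on both sides as optimised at B3LYP-D3(BJ)/def2-SVP, comes to 18.6 kcal/mol at B3LYP-D3(BJ)/def2-SVP, 27.6 kcal/mol at B3LYP/6-31G(d), 19.5 kcal/mol at M06-2X/6-31G(d), 19.5 kcal/mol at PBE0-D3(BJ)/def2-TZVP and 25.1 kcal/mol at ωB97M-V/def2-TZVP. How does each stand against the level that supplied the geometries? For the first of them, in electronic energy in the gas phase, the change from B3LYP-D3(BJ)/def2-SVP to B3LYP/6-31G(d)//B3LYP-D3(BJ)/def2-SVP raises the barrier, counted from the separated molecules, by 9.0 kcal/mol. For the next, in electronic energy in the gas phase, the change from B3LYP-D3(BJ)/def2-SVP to M06-2X/6-31G(d)//B3LYP-D3(BJ)/def2-SVP moves the barrier, counted from the separated molecules, by 0.9 kcal/mol, which counts as about the same. And for the third, in electronic energy in the gas phase, the change from B3LYP-D3(BJ)/def2-SVP to PBE0-D3(BJ)/def2-TZVP//B3LYP-D3(BJ)/def2-SVP moves the barrier, counted from the separated molecules, by 0.9 kcal/mol, which counts as about the same.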